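`C[C:7]#[N+:9][S-:2].c1csc([CH:3]=[O:5])c1`

Two bonds have to be made, C7-C3 and S2-O5, and none has to be broken outright in `C[C:7]#[N+:9][S-:2].c1csc([CH:3]=[O:5])c1>>C[C:7]1=[N:9][S:2][O:5][C@@H:3]1c1cccs1`. As drawn, from left to right, this step is a 1,3-dipolar cycloaddition of a nitrile sulfide to a carbonyl group. This way round is one of two ways in which these two partners could add; calculation alone does not settle which way such partners take in an experiment. On the left stands the nitrile sulfide `C[C:7]#[N+:9][S-:2]`: a methyl group on C7, a triple bond from C7 to N9, and S2 on N9, with a formal positive charge on N9 and a formal negative charge on S2. Its partner, `[O:5]=[CH:3]c1cccs1`, is an aldehyde: C3 carries one hydrogen, a double bond to O5 and a thiophene ring, joined through the ring carbon next to the ring sulfur. On the right stands one neutral molecule, `C[C:7]1=[N:9][S:2][O:5][C@@H:3]1c1cccs1`, with a five-membered ring of C7, N9, S2, O5 and C3. The new bond C7-C3 joins the former nitrile carbon to the former carbonyl carbon, and the new bond S2-O5 joins the terminal sulfur to the carbonyl oxygen. C3-O5 drops to a single bond. C7-N9, drawn triple on the left, is drawn double on the right, and neither formal charge remains. C3 now has four different neighbours, and the product is drawn with one configuration at that centre. Both levels are run on one set of geometries, from B3LYP-D3(BJ)/def2-SVP; by reaction energy is meant the difference between the separate, relaxed molecules of the two sides; the energies are electronic, in the gas phase. For this step the calculation gives a reaction energy of -1.9 kcal/mol at B3LYP/def2-SVP and of -10.0 kcal/mol at B3LYP-D3(BJ)/def2-SVP: a shift of -8.1 kcal/mol. In this class, with 63 steps counted, the shift has its median at -7.3 kcal/mol; -9.4 kcal/mol to -5.6 kcal/mol holds eight of ten; this step, not one of those counted, lies inside that span. For a further step in this class, the reaction energy at B3LYP-D3(BJ)/def2-SVP is estimated as the one at B3LYP/def2-SVP less 7.3 kcal/mol; 2.1 kcal/mol is the margin, that span's farthest reach from its median; such a margin covers the move from one level to the other and says nothing of the error left at the second. For this step the rule yields -1.9 kcal/mol less 7.3 kcal/mol, that is -9.2 kcal/mol, where B3LYP-D3(BJ)/def2-SVP gives -10.0 kcal/mol; the difference, 0.8 kcal/mol, is inside the margin. This step's reaction energy is better taken from ωB97M-V/def2-TZVP, which on the same geometries gives -21.5 kcal/mol.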